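`Brc1ccc([S@:4]([S:5][CH3:3])=[O:6])cc1>>[CH2:3]=[S:5].Brc1ccc([S:4][OH:6])cc1`

`c1coc([S@@:4]([S:5][CH3:3])=[O:6])n1>>[CH2:3]=[S:5].c1coc([S:4][OH:6])n1`

Each of the two reactions drawn here, read from left to right, is a syn elimination of a thiosulfinate over five centres, giving a thiocarbonyl compound and a sulfenic acid.

Between the two starting materials one thing is swapped. The 4-bromophenyl member carries a benzene ring on S4, with bromine on the ring carbon opposite S4. The oxazol-2-yl member carries a five-membered oxazole ring on S4, joined through the ring carbon that stands between the ring oxygen and the ring nitrogen. The rest of the two molecules is the same. S4 holds that ring, the oxygen O6 and a second sulfur, S5, and S5 holds a methyl group with the carbon C3. One of the hydrogens on C3 is H3. In both reactions the H3-C3 bond breaks and the H3-O6 bond forms, so this hydrogen ends up on oxygen. The S5-S4 bond breaks as well, S4-O6 drops to a single bond, and C3-S5 rises to a double bond. The swapped ring sits directly on S4, an atom that loses a bond, and no bond of the ring itself forms or breaks. One product is thioformaldehyde, made of C3, S5 and the two remaining hydrogens, the same molecule from both members. The other is a sulfenic acid that keeps its ring on S4, with O6 on S4 and the former H3 on O6.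

Which barrier is the lower is said only for gaps over 1.0 kcal/mol; no structure is optimised anew for the other kind of energy: geometries and harmonic frequencies are those of B3LYP-D3(BJ)/def2-SVP; all barriers here come from one level, B3LYP-D3(BJ)/def2-SVP, in the gas phase; either member's barrier starts from the reactant at its lowest located minimum; to get the zero-point-corrected energy, the harmonic vibrations' zero-point energy is added to the electronic energy.

The barriers in electronic energy are 18.3 kcal/mol for the 4-bromophenyl member and 15.9 kcal/mol for the oxazol-2-yl member: the oxazol-2-yl member has the lower one, by 2.4 kcal/mol.

In the zero-point-corrected energy, the 4-bromophenyl member has a barrier of 14.8 kcal/mol and the oxazol-2-yl member one of 12.6 kcal/mol: the oxazol-2-yl member has the lower one, by 2.2 kcal/mol.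

From electronic energy to the zero-point-corrected energy the 4-bromophenyl member's barrier moves by -3.5 kcal/mol and the oxazol-2-yl member's by -3.3 kcal/mol; taken as the oxazol-2-yl member's barrier less the 4-bromophenyl member's, the gap is -2.4 kcal/mol in electronic energy and -2.2 kcal/mol in the zero-point-corrected energy, a move of 0.2 kcal/mol.

Taking the counted pairs of the class together, 64 pairs of 51 reactions, by size, the median move is 3.5 kcal/mol for a barrier and 0.1 kcal/mol for a gap, and eight gaps of ten move by 0.2 kcal/mol or less; the order that is called in electronic energy, in 32 pairs, stands in the zero-point-corrected energy in 30, is turned round in none and is too close to call in 2; the count holds this pair too.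

If a further pair of this class is in question, what the gap is in electronic energy serves as the estimate in the zero-point-corrected energy, and 0.2 kcal/mol is what eight of ten keep within; a barrier by itself moves by 3.5 kcal/mol in the median, at least twice as far as a gap (0.1 kcal/mol); the 0.2 kcal/mol comes from the spread of the gaps' moves and holds nothing of the error of the harmonic treatment.

This pair's own move of the gap, 0.2 kcal/mol, lies within the 0.2 kcal/mol of eight in ten; the oxazol-2-yl member has the lower barrier in electronic energy and in the zero-point-corrected energy alike: the order holds.

How often such an estimate holds was counted on some computed cases of the class; for further cases it may hold less often.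

The def2-SVP basis is too small for the bonds of oxidised sulfur. Outside that comparison, on the same geometries, the more reliable ωB97M-V/def2-TZVP gives electronic barriers of 29.9 kcal/mol for the 4-bromophenyl member and 27.7 kcal/mol for the oxazol-2-yl member.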